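What can be read off the drawing before any number is asked for? The reactant `C[C:2](N)([NH2:8])[CH:3](C)C[CH:4]=[O:1]` carries on C2 a methyl group and two amino groups, one of them N8 with its hydrogen H8. Next to C2 stands C3, which bears a methyl group of its own and a methylene group. That methylene group links C3 to the aldehyde carbon C4, and C4 is doubly bonded to O1. The products are `[H]/[N:8]=[C:2](/C)N` and `C[CH:3]1C[CH:4]1[OH:1]`, the second with a ring of three carbon atoms.

Which bonds must change? C3-C4 forms and O1-H8 forms. C2-C3 breaks and N8-H8 breaks. C2-N8 rises to a double bond, and C4-O1 drops to a single bond. The reacting atoms form a ring of six atoms at the transition state.

What would someone expect who saw only these structures? The forecaster reasoned that the lone pair on N8 would push toward C2 as H8 departs, and that the second amino group would steady the positive character developing on C2. It reasoned that C3 and C4 would bond only once C2-C3 had stretched and the geometry had pinched, so the cleavage was expected to come before the ring closure. The forecaster argued that the three-membered ring and the secondary carbon C3 should make the barrier high. The forecaster inferred a late transition state from the thought that C2-C3 would have to be close to rupture before the new bond matures. A cyclic change through a single saddle point should, the forecaster thought, run in one continuous stage.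

Before any point of the path can be weighed, two conventions have to be known. On energies: unless something else is named, an energy here is an electronic energy at B3LYP-D3(BJ)/def2-SVP in the gas phase, and a barrier is counted from the minimum at the reactant end of the path. On the electronic measures: charges are IAO charges and bond orders are Wiberg bond orders in the IAO basis.

Where do the four bonds stand at a point taken near the start of the stretch? The calculation finds that at 27% of the stretch of the path in which the bonds change the electronic energy at B3LYP-D3(BJ)/def2-SVP in the gas phase is 32.1 kcal/mol above the minimum at the reactant end of the path, with C3-C4 at 2.25 Å (bond order 0.10), O1-H8 at 1.84 Å (0.05), C2-C3 at 2.13 Å (0.64), N8-H8 at 1.02 Å (0.86).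

The next thing to know is the top of the path and its place. According to the computed path, the transition state comes at 62% of the stretch of the path in which the bonds change. The height there comes out as a 42.6 kcal/mol barrier in electronic energy above the minimum at the reactant end of the path at B3LYP-D3(BJ)/def2-SVP in the gas phase. A second treatment on the same geometries gives a 51.4 kcal/mol barrier in electronic energy above the minimum at the reactant end of the path at ωB97M-V/def2-TZVP//B3LYP-D3(BJ)/def2-SVP in the gas phase. Concerning the height, the blind forecast of 40.0 kcal/mol for the barrier in electronic energy above the minimum at the reactant end of the path at B3LYP-D3(BJ)/def2-SVP in the gas phase came out 2.6 kcal/mol too low. As to where the saddle point lies, the blind forecast that the transition state would be late does not hold: judged by how far the bond changes have come, the transition state is central.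

Do the bonds change one after the other? For the carbon-carbon cleavage and the hydrogen's arrival on oxygen the calculation has an answer: along the path C2-C3 changes before O1-H8. The bond that gives the hydrogen up can be asked about as well, and along the path N8-H8 lags behind C2-C3. Now the two carbon-carbon bonds: the blind forecast that C2-C3 would change before C3-C4 along the path has the numbers leaning its way: they put C2-C3 ahead, though not by enough on every measure for a firm call.

What remains to be looked at is the product end, where the ring and the hydroxyl group are to be checked. There, at 99% of the stretch of the path in which the bonds change the electronic energy at B3LYP-D3(BJ)/def2-SVP in the gas phase is 18.4 kcal/mol above the minimum at the reactant end of the path, with C3-C4 at 1.57 Å (bond order 0.92), O1-H8 at 1.00 Å (0.68), C2-C3 at 2.78 Å (0.01), N8-H8 at 1.58 Å (0.20).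

One question is left, whether the path pauses anywhere between its ends. The blind forecast that the path would run in one stage holds: the path runs in one stage.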